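`Clc1cccc([C:1]2=[CH:2][CH:3]=[CH:5][CH2:4][S:9]2)c1`

A: On C1 sits a chlorophenyl ring, and S9 stands next to C1 in the ring. On its other side S9 carries C4, a methylene and the one saturated ring carbon. The drawn ring has six atoms, one of them sulfur. The step as drawn is `Clc1cccc([C:1]2=[CH:2][CH:3]=[CH:5][CH2:4][S:9]2)c1>>Clc1cccc([C:1](/[CH:2]=[CH:3]\[CH:5]=[CH2:4])=[S:9])c1`. As drawn, from left to right, this step is a six-electron ring opening of a 2H-thiopyran, in which the bond from sulfur to the saturated ring carbon breaks, to an open-chain thiocarbonyl compound with a cis middle double bond.

B: Which bonds change in the drawing?

A: One bond breaks, S9-C4. S9-C1 rises to a double bond and C2-C1 drops to a single bond. C3-C2 rises to a double bond, C5-C3 drops to a single bond, and C4-C5 rises to a double bond.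

B: What would one expect from the structures alone?

A: The forecaster reasoned that the thiocarbonyl pi bond would be weak. It concluded that the open form should lie above the ring. So the transition state should sit late.

B: And the height?

A: The forecaster argued that the sulfur-carbon bond would be strong next to the thiocarbonyl it gives. That should push the barrier up.

B: And the course of the motion?

A: The forecaster pictured one concerted motion with a single transition state and no intermediate. The path should then run in one stage.

B: Before any numbers, what are we counting in?

A: Unless something else is named, an energy here is an electronic energy at B3LYP-D3(BJ)/def2-SVP in the gas phase and a barrier is counted from the minimum at the reactant end of the path. Bond orders are Wiberg bond orders in the IAO basis and charges are IAO charges.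

B: So take S9-C4. Where does it stand on the climb?

A: In the calculation, 51% of the way along the stretch of the path in which the bonds change, the electronic energy at B3LYP-D3(BJ)/def2-SVP in the gas phase lies 25.0 kcal/mol above the minimum at the reactant end of the path; S9-C4 measures 2.43 Å (bond order 0.54).

B: Where does the transition state lie?

A: The transition state lies at 70% of the stretch of the path in which the bonds change. The blind forecast that the transition state would be late holds: early or late is judged here by the bond order: the breaking bond has come 75% of its way at the transition state (early under 40%, late over 60%), which makes it late; the place on the way, in per cent of the stretch, is a second measure.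

B: How high is that saddle point?

A: The calculation gives a barrier that comes to 33.8 kcal/mol in electronic energy above the minimum at the reactant end of the path at ωB97M-V/def2-TZVP//B3LYP-D3(BJ)/def2-SVP in the gas phase. On the path itself the climb comes out as a barrier that comes to 26.6 kcal/mol in electronic energy above the minimum at the reactant end of the path at B3LYP-D3(BJ)/def2-SVP in the gas phase. The blind forecast of 31.0 kcal/mol for the barrier in electronic energy above the minimum at the reactant end of the path at B3LYP-D3(BJ)/def2-SVP in the gas phase came out 4.4 kcal/mol too high.

B: And the way the bonds move along the path?

A: The blind forecast that the path would run in one stage holds: along the path the bonds change in one stage.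

B: Then S9-C4 once more: how does it stand beyond the saddle point?

A: Here 98% of the way along the stretch of the path in which the bonds change, the electronic energy at B3LYP-D3(BJ)/def2-SVP in the gas phase lies 25.0 kcal/mol above the minimum at the reactant end of the path; S9-C4 measures 2.88 Å (bond order 0.12). The path goes on beyond the point at 98% of that stretch: the energy there is still 3.7 kcal/mol above the minimum at the product end of the path. Overall, the step carries a reaction energy that comes to 21.3 kcal/mol in electronic energy between the minima at the two ends of the path at B3LYP-D3(BJ)/def2-SVP in the gas phase.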